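Look at what sits on the reacting atoms in `O=[S:1](c1ncco1)c1ncco1.C1CC1[C:6](=[O:4])[O:7][OH:9]>>O=[S:1](c1ncco1)(c1ncco1)=[O:9].C1CC1[C:6]([OH:4])=[O:7]`. You see a sulfur, S1, that carries one doubly bonded oxygen and two identical rings. Each ring holds a nitrogen and an oxygen, and each is joined to the sulfur through the carbon between those two atoms. And the other molecule? Its carbon C6 bears a cyclopropyl group, a doubly bonded O4 and a singly bonded O7. O7 is joined to O9, and O9 carries H9.

Now compare the two sides, as you would at the board. Where does O9 end up? It ends up on the sulfur, so S1-O9 forms and O9-O7 breaks. Where does H9 go? It leaves O9 and lands on O4, so O9-H9 breaks and H9-O4 forms. On the carbon, the drawing has O7-C6 rising to a double bond and C6-O4 dropping to a single bond. The step drawn here, read from left to right, is an oxidation of a sulfoxide to a sulfone by a peracid. The barrier is computed for the neutral sulfoxide and the neutral peracid in the gas phase, so it gives no rate, and this step alone does not show how a sulfoxide compares with its sulfide.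

So what is open? How high is the barrier, and how much does that number differ from one level to another? The saddle point and the minima on both sides were optimised at B3LYP-D3(BJ)/def2-SVP, and each of the other levels is a single point on those structures. For the energies, unless something else is named, barriers are counted from the separated molecules and given in electronic energy, in the gas phase, at B3LYP-D3(BJ)/def2-SVP.

What does the level of the geometry give you? The calculation has a 13.4 kcal/mol barrier at B3LYP-D3(BJ)/def2-SVP in the gas phase, in electronic energy, above the separated molecules. The first single point gives an 18.2 kcal/mol barrier at B3LYP/6-31G(d)//B3LYP-D3(BJ)/def2-SVP in the gas phase, in electronic energy, above the separated molecules. The second single point gives a 24.9 kcal/mol barrier at ωB97X-D/def2-SVP//B3LYP-D3(BJ)/def2-SVP in the gas phase, in electronic energy, above the separated molecules.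

Now turn to the two ends of the step. What separates them? You start again from the level of the geometry, with a reaction energy of -47.5 kcal/mol at B3LYP-D3(BJ)/def2-SVP in the gas phase, in electronic energy, between the separate, relaxed molecules of the two sides. The first single point yields a reaction energy of -47.8 kcal/mol at B3LYP/6-31G(d)//B3LYP-D3(BJ)/def2-SVP in the gas phase, in electronic energy, between the separate, relaxed molecules of the two sides. The second yields a reaction energy of -51.2 kcal/mol at ωB97X-D/def2-SVP//B3LYP-D3(BJ)/def2-SVP in the gas phase, in electronic energy, between the separate, relaxed molecules of the two sides.

Back to the barrier, then: what shift does each single point bring, counted against the level of the geometry? Take them in the same order. Going from B3LYP-D3(BJ)/def2-SVP to B3LYP/6-31G(d)//B3LYP-D3(BJ)/def2-SVP, in electronic energy in the gas phase, raises the barrier, counted from the separated molecules, by 4.8 kcal/mol. And the other one? Going from B3LYP-D3(BJ)/def2-SVP to ωB97X-D/def2-SVP//B3LYP-D3(BJ)/def2-SVP, in electronic energy in the gas phase, raises the barrier, counted from the separated molecules, by 11.5 kcal/mol. Outside that comparison, for steps of this kind the more reliable ωB97M-V/def2-TZVP puts the reaction energy about 14 kcal/mol lower than ωB97X-D/def2-SVP does, which would make it about -65 kcal/mol for this step. ωB97M-V/def2-TZVP also gives this step a barrier of 26.4 kcal/mol, though it may overshoot there.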